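Made and broken in `[BH3-:5][NH3+:3].c1ccc(/[CH:4]=[N:1]/c2ncco2)cc1>>[BH2:5][NH2:3].c1ccc([CH2:4][NH:1]c2ncco2)cc1`: H3-N1 and H5-C4 form, H3-N3 and B5-H5 break. As drawn, from left to right, this step is a transfer of two hydrogens from an amine borane to an imine.

Keep the two partners straight. The amine borane `[BH3-:5][NH3+:3]` has two heavy atoms, B5 and N3, joined by one bond. B5 carries three hydrogens and a formal negative charge; N3 carries three hydrogens and a formal positive charge. H5 is one of the three on B5 and H3 is one of the three on N3, so the two hydrogens that change partners start on directly bonded atoms. The other two hydrogens on each of these atoms stay where they are.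

The imine `[CH:4](=[N:1]\c1ncco1)/c1ccccc1` has its reacting double bond between C4 and N1, and no formal charges are drawn on it. C4 carries one hydrogen and a phenyl ring. N1 carries no hydrogen and is joined to a five-membered oxazole ring, through the ring carbon that lies between the ring oxygen and the ring nitrogen. Neither ring has a labelled atom, and both are drawn the same on each side of the arrow.

Bookkeeping for the hydrogens: H5 is bonded to B5 on the left and to C4 on the right; H3 is bonded to N3 on the left and to N1 on the right. C4-N1 drops to a single bond. B5 and N3 are written with a single bond on both sides.

New in the products: `[BH2:5][NH2:3]` has two hydrogens on each of B5 and N3, and its formal charges are gone. In `c1ccc([CH2:4][NH:1]c2ncco2)cc1`, C4 is a methylene carbon bearing the former H5 in addition to its original hydrogen, and N1 is an amine nitrogen bearing the former H3.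

B3LYP-D3(BJ)/def2-SVP, gas phase, for energies, geometries and harmonic frequencies alike; in this class two molecules meet at the saddle point, and both barriers count from the separated molecules. Zero-point energy is what a molecule's vibrations keep at absolute zero; a barrier takes in its change from starting point to saddle point. The barrier goes from 3.3 kcal/mol in electronic energy to 2.4 kcal/mol with zero-point energy: by -0.9 kcal/mol. 49 reactions of the class are counted: their median correction is -1.3 kcal/mol, and four of five run from -1.9 kcal/mol to -0.8 kcal/mol. For a further reaction of the class: its electronic barrier less 1.3 kcal/mol, margin 0.6 kcal/mol: enough in at least four of five counted reactions. 3.3 kcal/mol less 1.3 kcal/mol leaves 2.0 kcal/mol; computed: 2.4 kcal/mol; the gap, 0.4 kcal/mol, lies inside the margin.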